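Seeing `[CH:7]#[C:5][C@H:1]([CH:9]=[O:4])[CH2:3]O` drawn next to `O[CH2:3][C@@H:9]1[CH:1]=[C:5]=[CH:7][O:4]1`, the forecaster thought of two events folded into one transition state. The forecaster pictured the hydroxymethyl carbon C3 shifting from C1 to the neighbouring formyl carbon C9. It reasoned that the carbonyl oxygen O4 would meanwhile swing onto the terminal alkyne carbon C7 and close a five-membered ring.

For my own bookkeeping, the labelled reaction is `O[CH2:3][C@H:1]([C:5]#[CH:7])[CH:9]=[O:4]>>O[CH2:3][C@H:9]1[O:4][CH:7]=[C:5]=[CH:1]1`. Reading it off the drawing: C3-C1 breaks, C3-C9 forms, O4-C7 forms. The ring in the product holds O4, C7, C5, C1 and C9, and C3 with its hydroxyl group hangs on C9. The alkyne of the reactant ends up as two cumulated double bonds running from C7 through C5 to C1, and the carbonyl bond C9-O4 drops from double to single.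

Now the reasoning toward the guesses. The forecaster argued that a cumulated pair of double bonds would have to bend severely inside a five-membered ring, so it expected the product to lie above the reactant in energy. The forecaster judged an alkyl carbon bearing a hydroxyl group to be a poor migrating group, and it expected the bridged arrangement of the shift to be costly. It reasoned that the carbonyl would have to pivot out of its preferred arrangement to reach the alkyne terminus. On all three counts the forecaster expected a barrier above what pericyclic reactions usually need. The forecaster inferred from the energy-rich product that the transition state should look like the product. It expected C3-C1 to be largely broken there, and it expected O4-C7 to be on the way to its final length while still long.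

Next, what the calculation gives, geometry before energy. The reacting atoms form a ring of six atoms at the saddle point, and the vibrational analysis gives a single imaginary frequency of 430i cm-1. The distances at that point come out as 2.04 Å for C3-C9 and 1.45 Å for O4-C7 and 2.05 Å for C3-C1 at the transition state. For reference at the ends, the calculation has C3-C1 at 1.56 Å at the reactant end of the path, and on the other side O4-C7 at 1.33 Å at the product end of the path and C3-C9 at 1.54 Å.

A note on terms for what comes next: by bond order is meant the Wiberg bond order in the IAO basis, by charge the IAO charge. For the new carbon-oxygen bond the calculation gives a bond order of 0.91 for O4-C7 at the transition state, and for the two bonds of the migrating carbon a bond order of 0.41 for C3-C9 and a bond order of 0.37 for C3-C1. Expressed as progress, O4-C7 has covered 74% of the way to its product bond order, while C3-C9 has covered 42% of the way to its product bond order. For the breaking bond, C3-C1 has covered 61% of the way to its product bond order. Averaged, the three forming and breaking bonds have made 59% of their change in bond order on average. On the sequence, along the path O4-C7 changes before C3-C1, and along the path C3-C9 lags behind O4-C7. Still, along the path the bonds change in one stage. What moves in the imaginary mode is worth writing down too: of the stretching of the three forming and breaking bonds in the imaginary mode, C3-C9 makes up 59%, and of the stretching of the three forming and breaking bonds in the imaginary mode, O4-C7 makes up 5%.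

Charges, briefly, for the two atoms of the carbonyl group. The calculation gives 0.27 e on C9 at the reactant end of the path and -0.35 e on O4. At the saddle point it gives 0.09 e on C9 at the transition state and -0.28 e on O4.

Now the energies, with the convention stated once: unless something else is named, an energy here is an electronic energy at B3LYP-D3(BJ)/def2-SVP in the gas phase, and a barrier is counted from the minimum at the reactant end of the path. The calculation gives a 65.0 kcal/mol barrier in electronic energy above the minimum at the reactant end of the path at B3LYP-D3(BJ)/def2-SVP in the gas phase. For the whole step it gives a reaction energy of 33.1 kcal/mol in electronic energy between the minima at the two ends of the path at B3LYP-D3(BJ)/def2-SVP in the gas phase.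

Verdicts, item by item. On the height of the climb: the blind forecast of 60.0 kcal/mol for the barrier in electronic energy above the minimum at the reactant end of the path at B3LYP-D3(BJ)/def2-SVP in the gas phase came out 5.0 kcal/mol too low. On the breaking bond: the blind forecast of 2.10 Å for C3-C1 at the transition state came out 0.05 Å too long, which counts as a hit. On the ring-closing bond: the forecast of 1.90 Å for O4-C7 came out 0.45 Å too long. On where the saddle point sits along the path: the blind forecast that the transition state would be late does not hold: the transition state is central.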